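On the left of `C[S:1][O:7][C@@H:8](c1ccccc1)[C:2]#[CH:9]>>C[S@:1]([CH:9]=[C:2]=[CH:8]c1ccccc1)=[O:7]`, S1 carries a methyl group and is bonded to O7. O7 is bonded to C8, and C8 bears a phenyl ring, a hydrogen and the alkyne carbon C2. C2 is triple-bonded to C9, the terminal carbon, which holds a hydrogen. On the right, S1 still carries its methyl group, is drawn double-bonded to O7 and is now bonded to C9, and the chain C9, C2, C8 is an allene with the phenyl ring on C8.

Which bonds must change? C9-S1 forms and C8-O7 breaks. C2-C8 rises to a double bond, O7-S1 rises to a double bond, and the triple bond C9-C2 is drawn double on the right.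

The step drawn here, read from left to right, is a [2,3]-sigmatropic rearrangement of a propargylic sulfenate to an allenyl sulfoxide.

What shape do the reacting atoms take at the saddle point? There, S1, O7, C8, C2 and C9 form a ring of five atoms.

Where was that saddle point found? It and the minima on both sides were optimised at B3LYP-D3(BJ)/def2-SVP, in the gas phase. Every other level here is a single point on those geometries. That leaves the open questions. How high is the barrier at each level, and how far does it differ from level to level? What is the reaction energy at each?

Unless something else is named, an energy here is an electronic energy at B3LYP-D3(BJ)/def2-SVP in the gas phase and a barrier is counted from the reactant at its lowest located minimum.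

What does going to M06-2X/6-31G(d) do to the barrier? In electronic energy in the gas phase, the change from B3LYP-D3(BJ)/def2-SVP to M06-2X/6-31G(d)//B3LYP-D3(BJ)/def2-SVP raises the barrier, counted from the reactant at its lowest located minimum, by 8.7 kcal/mol.

And going to PBE0-D3(BJ)/def2-TZVP? In electronic energy in the gas phase, the change from B3LYP-D3(BJ)/def2-SVP to PBE0-D3(BJ)/def2-TZVP//B3LYP-D3(BJ)/def2-SVP lowers the barrier, counted from the reactant at its lowest located minimum, by 3.0 kcal/mol.

And going to ωB97M-V/def2-TZVP? In electronic energy in the gas phase, the change from B3LYP-D3(BJ)/def2-SVP to ωB97M-V/def2-TZVP//B3LYP-D3(BJ)/def2-SVP raises the barrier, counted from the reactant at its lowest located minimum, by 4.0 kcal/mol.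

How high, then, is the barrier itself? With the saddle point and the minima on both sides kept as optimised at B3LYP-D3(BJ)/def2-SVP, the barrier in electronic energy above the reactant at its lowest located minimum in the gas phase comes to 18.3 kcal/mol at B3LYP-D3(BJ)/def2-SVP, 27.0 kcal/mol at M06-2X/6-31G(d), 15.3 kcal/mol at PBE0-D3(BJ)/def2-TZVP and 22.3 kcal/mol at ωB97M-V/def2-TZVP.

What of the two ends of the step, the reactant `C#C[C@@H](OSC)c1ccccc1` and the product `C[S@@](=O)C=C=Cc1ccccc1`? The calculation arrives at a reaction energy of 2.2 kcal/mol at B3LYP-D3(BJ)/def2-SVP in the gas phase, in electronic energy, between the reactant and the product, each at its lowest located minimum. Next comes a reaction energy of 5.8 kcal/mol at M06-2X/6-31G(d)//B3LYP-D3(BJ)/def2-SVP in the gas phase, in electronic energy, between the reactant and the product, each at its lowest located minimum. Beside it stands a reaction energy of -12.7 kcal/mol at PBE0-D3(BJ)/def2-TZVP//B3LYP-D3(BJ)/def2-SVP in the gas phase, in electronic energy, between the reactant and the product, each at its lowest located minimum. The remaining value is a reaction energy of -5.3 kcal/mol at ωB97M-V/def2-TZVP//B3LYP-D3(BJ)/def2-SVP in the gas phase, in electronic energy, between the reactant and the product, each at its lowest located minimum.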